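How far along its path does the saddle point of this step lie, and where does that place it among the steps of its class and beside other classes? The groups at the reacting atoms can be read off the reaction as drawn: `CO[B:9](OC)[CH2:7]/[CH:3]=[CH:1]/Cl.FC(F)[CH:2]=[O:4]>>CO[B:9](OC)[O:4][C@@H:2](C(F)F)[C@@H:1](Cl)[CH:3]=[CH2:7]`. The step drawn here, read from left to right, is an allylboration of an aldehyde.

The boron compound `CO[B:9]([CH2:7]/[CH:3]=[CH:1]/Cl)OC` carries two methoxy groups on B9, and B9 is also bonded to the methylene carbon C7. C7 is joined to C3, and C3 stands in a double bond to C1, drawn trans. C3 bears one hydrogen. C1 bears one hydrogen and a chlorine atom, which places the chlorine on the alkene carbon that is not joined to C7. The aldehyde `[O:4]=[CH:2]C(F)F` has its carbonyl carbon C2 doubly bonded to the oxygen O4. C2 bears one hydrogen and a difluoromethyl group, which places two fluorine atoms on the carbon next to C2.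

Two bonds form in this step: C1-C2, between the chlorine-bearing alkene carbon and the carbonyl carbon, and B9-O4, between boron and the carbonyl oxygen. One bond breaks: C7-B9. C3-C7 rises to a double bond, C1-C3 drops to a single bond, and O4-C2 drops to a single bond. Boron thus exchanges its bond to carbon for a bond to oxygen.

The product is `[CH2:7]=[CH:3][C@H:1](Cl)[C@@H:2]([O:4][B:9](OC)OC)C(F)F`. In it, B9 holds three oxygen atoms: the two methoxy oxygens and O4. C2 keeps its hydrogen and the difluoromethyl group, and it is now bonded to O4 and to C1. C1 keeps its hydrogen and the chlorine, and it is now bonded to C2 and to C3. C1 and C2 are neighbouring stereocentres, each drawn with a defined configuration. C3 and C7 now make up a vinyl group on C1, with C7 as its methylene end. At the saddle point the reacting atoms B9, O4, C2, C1, C3 and C7 form a ring of six atoms, a chair.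

A bond's progress is the share made of its change in Wiberg bond order from end to end of the path; the energies, electronic, in the gas phase, at B3LYP-D3(BJ)/def2-SVP, count from the complex of the two partners. The step has a barrier of 11.3 kcal/mol and a reaction energy of -36.7 kcal/mol. At the saddle point C1-C2 measures 2.35 Å (bond order 0.26), B9-O4 measures 1.63 Å (bond order 0.59) and C7-B9 measures 1.72 Å (bond order 0.69). 35%: so far, on the mean, the three forming and breaking bonds have come at the saddle point; over 67 steps of the class, computed alike, the median is 38%, and the middle eight tenths run from 29% to 45%: this step lies inside that span. Of these steps the half with a reaction energy of -36.4 kcal/mol or under has its saddle points at a median of 34%, the other half at 43%: in this class the bonds have come less far at the saddle points of the more downhill steps; this step is of the more downhill half. Its class beside two others computed alike, in the order of their median reaction energies; each gives that median and the median of how far the bonds have come at the saddle points: this step's own class, 67 steps: -36.4 kcal/mol, 38%; 657 steps of the kind a 1,3-dipolar cycloaddition of a diazo compound to an alkene: -23.3 kcal/mol, 34%; 143 steps of the kind a [2+2] cycloreversion of a beta-lactone to a ketene and a carbonyl compound: +25.4 kcal/mol, 62%. At the more reliable ωB97M-V/def2-TZVP the median reaction energy for the 1,3-dipolar cycloaddition of a diazo compound to an alkene would be about -31 kcal/mol in place of -23.3 kcal/mol.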